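`FC(F)(F)C[C:9]#[CH:6].C[BH:1]C`

The bonds to be made and broken, C6-B1, C9-H1 and B1-H1, all stand in the drawing: `FC(F)(F)C[C:9]#[CH:6].C[BH:1]C>>C[B:1](C)/[CH:6]=[CH:9]/CC(F)(F)F`. As drawn, from left to right, this step is a hydroboration of an alkyne by a free monomeric borane, boron and hydrogen adding to one side over four centres.

On the left stand two molecules. One is a terminal alkyne, with its triple bond between C6 and C9. C6 is the chain end and carries one hydrogen; C9 carries a methylene group, and that methylene carries a trifluoromethyl group. The other is dimethylborane: B1 carries two methyl groups and the hydrogen H1. On the right stands one molecule, an alkenylborane, with B1 bonded to a carbon of a carbon-carbon double bond. C6-B1 is a new bond and C9-H1 is a new bond. B1-H1 is lost: H1 passes from B1 to C9. C6-C9, a triple bond on the left, is a double bond on the right. Boron is bonded to the chain-end carbon C6, and H1 to C9, the carbon with the methylene group. Each carbon of the double bond carries one hydrogen and one other substituent: B1 on C6, the methylene group on C9. As drawn, B1 and the methylene group stand on opposite sides of the double bond, and B1 and H1 on the same side.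

One set of geometries, optimised at B3LYP-D3(BJ)/def2-SVP, serves both levels; a reaction energy is the difference between the separate, relaxed molecules of the two sides; the comparison is of electronic energies in the gas phase. At B3LYP/def2-SVP this step's reaction energy is -51.5 kcal/mol; at B3LYP-D3(BJ)/def2-SVP it is -55.9 kcal/mol: a shift of -4.4 kcal/mol. Among the 104 steps counted for this class, the median shift is -5.3 kcal/mol, with eight of ten between -8.0 kcal/mol and -4.2 kcal/mol; this step, one of those counted, lies inside that span. As to a further step of the class, the reaction energy at B3LYP-D3(BJ)/def2-SVP is estimated as the one at B3LYP/def2-SVP less 5.3 kcal/mol, with a margin of 2.7 kcal/mol (how far the span above reaches from its median); such a margin covers the move from one level to the other and says nothing of the error left at the second. Applied to this step, the rule turns -51.5 kcal/mol into -56.8 kcal/mol (less 5.3 kcal/mol); at B3LYP-D3(BJ)/def2-SVP the calculation gives -55.9 kcal/mol; 0.9 kcal/mol apart, inside the margin.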